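Which groups sit on the reacting atoms of `CO[C:8](=[CH2:1])[O:6][CH2:2][C:7](c1ccncc1)=[CH2:4]>>CO[C:8]([CH2:1][CH2:4][C:7](c1ccncc1)=[CH2:2])=[O:6]`? C8 carries a methoxy group and is double-bonded to the methylene end C1. Through O6 it is joined to the methylene carbon C2. C2 is bonded to C7, which bears a pyridine ring and is double-bonded to the methylene end C4.

Which bonds must change? C1-C4 forms and O6-C2 breaks. In the same step, C8-O6 rises to a double bond and C2-C7 rises to a double bond. C1-C8 drops to a single bond and C7-C4 drops to a single bond. At the transition state the reacting atoms form a ring of six atoms, in a chair.

The step drawn here, read from left to right, is a Claisen-type [3,3]-sigmatropic rearrangement of an allyl vinyl or allyl aryl ether, sulfide or amine.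

What would one expect from these structures? The forecaster reasoned that the methoxy group on C8 would donate electron density to the vinyl end and lower the barrier. It thought that the pyridine ring on C7 would stabilise the transition state only modestly. It assumed that the unsubstituted end at C4 would not slow the new bond. The forecaster reasoned that a weak ether carbon-oxygen bond and a carbon-carbon double bond would be traded for a strong carbonyl and a new carbon-carbon single bond. It expected the high-energy ketene acetal to add to the driving force. The step should therefore run downhill.

How high is the barrier? Unless the sentence names something else, read every energy as electronic energy at ωB97M-V/def2-TZVP on geometries from B3LYP-D3(BJ)/def2-SVP in the gas phase and every barrier as measured from the reactant at its lowest located minimum. The climb to the chair saddle point comes to a 23.9 kcal/mol barrier in electronic energy above the reactant at its lowest located minimum at ωB97M-V/def2-TZVP//B3LYP-D3(BJ)/def2-SVP in the gas phase. The blind forecast of 27.0 kcal/mol for the barrier in electronic energy above the reactant at its lowest located minimum at ωB97M-V/def2-TZVP//B3LYP-D3(BJ)/def2-SVP in the gas phase lies 3.1 kcal/mol over the calculated value.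

From where else can that climb be counted? The minimum at the reactant end of the path is a starting point of its own. From it the calculation finds a 20.8 kcal/mol barrier in electronic energy above the minimum at the reactant end of the path at ωB97M-V/def2-TZVP//B3LYP-D3(BJ)/def2-SVP in the gas phase.

What does the choice of level do to the number? One set of structures, the saddle point and the minima on both sides as optimised at B3LYP-D3(BJ)/def2-SVP, gives a barrier in electronic energy above the reactant at its lowest located minimum in the gas phase of 20.5 kcal/mol at B3LYP-D3(BJ)/def2-SVP, 21.6 kcal/mol at PBE0-D3(BJ)/def2-SVP, 20.1 kcal/mol at PBE0-D3(BJ)/def2-TZVP, 25.6 kcal/mol at ωB97X-D/def2-SVP and 23.9 kcal/mol at ωB97M-V/def2-TZVP. Three shifts then measure these values against the level of the geometries. In the first comparison, set against B3LYP-D3(BJ)/def2-SVP, PBE0-D3(BJ)/def2-SVP//B3LYP-D3(BJ)/def2-SVP raises the barrier, counted from the reactant at its lowest located minimum, by 1.1 kcal/mol; both barriers are in electronic energy in the gas phase. In the second, set against B3LYP-D3(BJ)/def2-SVP, PBE0-D3(BJ)/def2-TZVP//B3LYP-D3(BJ)/def2-SVP moves the barrier, counted from the reactant at its lowest located minimum, by 0.4 kcal/mol: the two values count as about the same; both barriers are in electronic energy in the gas phase. In the third, set against B3LYP-D3(BJ)/def2-SVP, ωB97X-D/def2-SVP//B3LYP-D3(BJ)/def2-SVP raises the barrier, counted from the reactant at its lowest located minimum, by 5.1 kcal/mol; both barriers are in electronic energy in the gas phase.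

What does a surrounding medium do? For a start, at B3LYP-D3(BJ)/def2-SVP, in electronic energy, a conductor-like polarizable continuum model of acetonitrile in place of the gas phase lowers the barrier, counted from the reactant at its lowest located minimum, by 1.1 kcal/mol. Next, at B3LYP-D3(BJ)/def2-SVP, in electronic energy, the SMD (solvation model based on density) continuum model of acetonitrile in place of the gas phase lowers the barrier, counted from the reactant at its lowest located minimum, by 1.3 kcal/mol. Turning to the other solvent, at B3LYP-D3(BJ)/def2-SVP, in electronic energy, a conductor-like polarizable continuum model of toluene in place of the gas phase moves the barrier, counted from the reactant at its lowest located minimum, by 0.6 kcal/mol: the two values count as about the same. In its second model, at B3LYP-D3(BJ)/def2-SVP, in electronic energy, the SMD (solvation model based on density) continuum model of toluene in place of the gas phase moves the barrier, counted from the reactant at its lowest located minimum, by 0.8 kcal/mol: the two values count as about the same.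

Where does the step lead? The step carries a reaction energy of -37.2 kcal/mol in electronic energy between the reactant and the product, each at its lowest located minimum at ωB97M-V/def2-TZVP//B3LYP-D3(BJ)/def2-SVP in the gas phase. The blind forecast of -25.0 kcal/mol for the reaction energy in electronic energy between the reactant and the product, each at its lowest located minimum at ωB97M-V/def2-TZVP//B3LYP-D3(BJ)/def2-SVP in the gas phase lies 12.2 kcal/mol over the calculated value. The path shows a reaction energy of -39.4 kcal/mol in electronic energy between the minima at the two ends of the path at ωB97M-V/def2-TZVP//B3LYP-D3(BJ)/def2-SVP in the gas phase. The calculation also holds a reaction energy of -38.7 kcal/mol in electronic energy between the minima at the two ends of the path at B3LYP-D3(BJ)/def2-SVP in the gas phase.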